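`[H]/N=[C:6](/C)[N@@H+:4](C=C)[O-:7]`

Two bonds concern you here, C6-O7, which has to be made, and N4-C6, which has to be broken, and you read them off this reaction: `[H]/N=[C:6](/C)[N@@H+:4](C=C)[O-:7]>>[H]/N=[C:6](/C)[O:7][NH:4]C=C`. The class of this step gathers steps that start from one molecule, drawn from a public data set and recomputed alike, in each of which, as here, a carbon-oxygen bond forms and a carbon-nitrogen bond breaks. Of a structure only the changing bonds, and which of them have an atom in common, decide on membership; 10 non-hydrogen atoms is the largest member's size.

What is the reactant? It is an open-chain molecule carrying two formal charges: plus on N4, minus on O7. N4 has four bonds: to a hydrogen, to a vinyl group, to O7 and to C6. O7 has one bond, to N4, and it is the negative end of the molecule. And C6? It is the carbon of an imine unit: a double bond to a nitrogen that carries a hydrogen, a single bond to a methyl group, and a single bond to N4. Which atoms does the new bond join? O7 and C6 are both neighbours of N4, so the new bond spans the two neighbours of one common atom, and C6 is the atom that the two changing bonds share. In the product, C6 bears O7 where it bore N4, O7 now bridges C6 and N4, N4 is a neutral nitrogen with a hydrogen and the vinyl group, and the formal charges are gone.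

Both barriers are electronic energies in the gas phase, counted from the minimum at the reactant end of the path, on geometries from B3LYP-D3(BJ)/def2-SVP. 16.5 kcal/mol at B3LYP-D3(BJ)/def2-SVP, 18.3 kcal/mol at ωB97M-V/def2-TZVP: this step's barrier moves by +1.8 kcal/mol between the two. Of its class 145 steps are computed alike: for them that move has a median of +0.6 kcal/mol, and eight of ten lie between -2.4 kcal/mol and +2.8 kcal/mol: this step lies inside that span. The class's median move, +0.6 kcal/mol, is smaller than the allowance, so it is the allowance that counts; the barrier at ωB97M-V/def2-TZVP of a next step computed alike is estimated by its barrier at B3LYP-D3(BJ)/def2-SVP with the class's median added, give or take 3.0 kcal/mol: eight of ten or more of the counted steps lay inside. This step's own barriers, 16.5 kcal/mol at B3LYP-D3(BJ)/def2-SVP and 18.3 kcal/mol at ωB97M-V/def2-TZVP, differ by 1.8 kcal/mol; the sum with the median, 17.1 kcal/mol, is 1.2 kcal/mol off, within the allowance. This step belongs to the 145 steps counted.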